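Which bonds have to be made and broken in `CCC(=O)[C:8]1=[CH:7][C@H:2](OC)[C:5]1=O>>CCC(=O)[C:8](/[CH:7]=[CH:2]\OC)=[C:5]=O`?

The step drawn here, read from left to right, is an electrocyclic ring opening of a cyclobutenone to a vinylketene.

C5-C2 breaks. Among atoms that stand apart in the reactant, no pair is joined by a new bond. C5-C8 rises to a double bond, C7-C2 rises to a double bond, and C8-C7 drops to a single bond.

On the left stands a four-membered cyclic ketone. Its ring runs through C8, C7, C2 and C5, with a double bond between C8 and C7 and a carbonyl oxygen on C5. C8 carries a propanoyl group. C7 carries one hydrogen. C2 carries one hydrogen and a methoxy group, and it is drawn as a stereocentre.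

On the right stands an open chain. C5 is double-bonded to C8 and to its oxygen, and this carbon-carbon-oxygen unit is the ketene. C8 is bonded to C5, to C7 and to the carbonyl carbon of the propanoyl group. C7 and C2 each carry one hydrogen, and C2 also carries the methoxy group. Across the double bond between C7 and C2, the methoxy group and C8 are drawn on the same side.

By reaction energy is meant the difference between the minima at the two ends of the path; both levels are run on one set of geometries, from B3LYP-D3(BJ)/def2-SVP; all energies are electronic energies in the gas phase.

This step's reaction energy reads -17.0 kcal/mol at B3LYP-D3(BJ)/def2-SVP and -17.6 kcal/mol at B3LYP-D3(BJ)/def2-TZVP: a shift of -0.6 kcal/mol.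

Within the class, over 127 counted steps, shifts run from -2.2 kcal/mol to -1.0 kcal/mol in eight cases of ten, with a median of -1.7 kcal/mol; this step, one of those counted, lies over that span.

With a further step of this class in hand, the reaction energy at B3LYP-D3(BJ)/def2-TZVP is estimated as the one at B3LYP-D3(BJ)/def2-SVP less 1.7 kcal/mol, with a margin of 0.7 kcal/mol, that span's farthest reach from its median; it is the shift's spread that the margin measures: how near either level comes to the true value is another matter.

Worked on this step, -17.0 kcal/mol less 1.7 kcal/mol makes -18.7 kcal/mol; the calculation at B3LYP-D3(BJ)/def2-TZVP has -17.6 kcal/mol; the two values lie 1.1 kcal/mol apart, outside the margin; without the median shift the two values lie 0.6 kcal/mol apart: on this step the rule widens the gap.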